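Which bonds have to be made and broken in `C[SiH:7](C)[CH2:8][C:5](C=O)=[O:1]>>C[SiH:7](C)[O:1][C:5](C=O)=[CH2:8]`?

The step drawn here, read from left to right, is a 1,3-shift of a silyl group from carbon to oxygen.

Si7-O1 is the new bond on the product side, and Si7-C8 is lost: Si7 passes from C8 to O1.

What becomes of the two bonds between C8 and O1? C8-C5 rises to a double bond, and C5-O1 drops to a single bond.

What is each molecule? The reactant is a keto aldehyde: C5 is its ketone carbon, double-bonded to O1, and C8 is a methylene carbon joining C5 to Si7. The product is a silyl enol ether: O1 is bonded to both Si7 and C5, and C8 is a methylene end, double-bonded to C5.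

What sits at the reacting atoms? Si7 carries two methyl groups and one hydrogen, and C5 carries a formyl group.

A reaction energy is the difference between the reactant and the product, each at its lowest located minimum; both levels are run on one set of geometries, from B3LYP-D3(BJ)/def2-SVP; the comparison is of electronic energies in the gas phase.

At M06-2X/def2-TZVP this step's reaction energy is -17.5 kcal/mol; at ωB97M-V/def2-TZVP it is -14.6 kcal/mol; the shift is +2.9 kcal/mol.

In this class, with 203 steps counted, the median shift is +2.9 kcal/mol and eight of ten fall between +2.5 kcal/mol and +3.4 kcal/mol; among those counted, this step lies inside that span.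

For a further step of this class, add 2.9 kcal/mol to its reaction energy at M06-2X/def2-TZVP to estimate the one at ωB97M-V/def2-TZVP, give or take 0.5 kcal/mol, as far as that span reaches from the median; such a margin covers the move from one level to the other and says nothing of the error left at the second.

Worked on this step, -17.5 kcal/mol plus 2.9 kcal/mol makes -14.6 kcal/mol: the value at ωB97M-V/def2-TZVP, to the tenth.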